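Start with what stays put: every bond survives this step, and the purine, its trifluoromethyl and dimethylamino groups and the methylbenzyl group on its ring nitrogen all come through unchanged. Here is the molecule, a purine amide, and both ends of the step share this one drawing: `CN(c1nc(C(F)(F)F)nc2c1[n:6][c:5]([NH:1][C:2](=[O:4])[CH3:7])n2Cc1ccc(cc1)C)C` Find C2-N1, with the carbonyl carbon at one end and the amide nitrogen at the other. What happens at that bond? What happens here is a turn about the bond from carbon to nitrogen of an N-aryl amide. You can read the neighbours straight off: N1 carries H1 and ring carbon C5, while C2 carries O4 and methyl C7. Energies and structures come from a neural network potential named OrbMol v2.

The forecaster began with the drawing alone and reasoned that C2-N1 was a partial double bond, because the lone pair on N1 fed the carbonyl, and that turning it meant breaking that overlap. In the start it saw H1 on the side of O4 and ring carbon C5 beside methyl C7, the less favoured cis-type amide, while the end was the ordinary trans-type amide, and it therefore placed the end lower. It then weighed the neighbours, which seemed to trim and add in roughly equal measure: at the end O4 had to face either the lone pair of N6, which repelled it, or the benzyl-bearing ring nitrogen and its methylene, which crowded it. It judged that the ring would likely turn H1 towards N6 and accept some crowding, while at the start C7 could lean towards the open N6 edge with some twist. The electron-poor fused ring, it argued, competed for the lone pair on N1, weakened the amide resonance and brought the barrier below that of a simple alkyl amide, counted from the higher cis-type start. At the saddle it pictured resonance with the carbonyl lost, C2-N1 stretched and N1 pyramidalised.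

Turn now to the calculated path. Which atoms flank O4 on each side of the step? The side of O4 is held by H1 in the starting form and by C5 in the final form. In the starting form the torsion angle O4-C2-N1-H1 is about 0°, at the top of the barrier 76°, in the final form about 165°. The torsion O4-C2-N1-C5 is about -175° in the starting form, -56° at the top of the barrier and about 10° in the final form. At the top of the barrier both groups on N1 lean toward O4, one on each face of the carbonyl plane. What does the axis itself do? C2-N1 moves from 1.39 Å through 1.46 Å at the top of the barrier to 1.39 Å. The guess for the axis at the saddle point, 1.44 Å, turned out 0.02 Å too short. The total of the bond angles around N1 moves from 360° through about 340° at the top of the barrier to 355°. Just one of the two ways over the top was calculated. Does anything else move? A turn about N1-C5 comes with the motion. The twist about N1-C5 (zero when flat) moves from about 20° through about 30° at the top of the barrier to about 70°. At the top of the barrier C2-C7 reads 1.50 Å; it is 1.50 Å in the starting form and 1.51 Å in the final form.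

The potential was trained to match ωB97M-V in def2-TZVPD. What, then, of the energies? Barriers start from the first minimum, in gas-phase electronic energy, if nothing else is said. The path crosses a saddle point 13.4 kcal/mol above the start in electronic energy, and the same crossing carries a free energy barrier of 12.9 kcal/mol at 298 K (low modes treated after Grimme). A single starting conformer underlies the barrier. On the barrier in electronic energy the forecaster gave 13.5 kcal/mol, which is 0.1 kcal/mol too high. Set beside it 9.8 kcal/mol in electronic energy for the reverse step. Where does the step finish? Counted from the start, the final form is 3.6 kcal/mol higher in electronic energy. In free energy at 298 K the end lies at 3.5 kcal/mol against the start. On end minus start in electronic energy the forecaster named -2.5 kcal/mol, which is 6.1 kcal/mol too low.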